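`C[C@H:9]1[NH:4][C@H:6]1[C:8]#[N:7]`

The forecaster's first thought was that C9 would migrate across the cyano group, from C6 to the group's nitrogen end. I start there too, with the drawing in front of me.

The reactant is `C[C@H:9]1[NH:4][C@H:6]1[C:8]#[N:7]`. It has a three-membered ring of C9, N4 and C6. C9 bears the methyl group. C6 bears the cyano group, C8 and N7. The product is `C[C@@H:9]1[N:7]=[C:8]=[CH:6][NH:4]1`. Its ring has five members: C9, N7, C8, C6, N4. I check the bookkeeping. C9-C6 breaks. C9-N7 forms. N4 stays bonded to both C9 and C6. The cyano carbon C8 ends up inside the ring, between two double bonds as drawn. That much I can read off. I commit to it and move on.

Now the forecaster's reasoning. The forecaster pictured a shift in which C9 would have to bridge both ends of the C6, C8, N7 unit. It reasoned that this arrangement should be awkward to reach. The forecaster thought the cyano group could take up electron density as the old bond gives way. It reasoned that the lone pair on N4 would push toward C6 and ease the cleavage. The methyl group was thought to give some help to positive character on C9. Against these aids, the forecaster argued that opening the ring bond and closing onto a poorly nucleophilic nitrogen should be costly. A high barrier was therefore expected. The forecaster judged that cumulated double bonds bent into a five-membered ring should put the product above the reactant. From that it inferred that the transition state should lie toward the product side. For the geometry, it expected the old bond to be stretched but still partly intact, and it expected the new contact to be already close.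

That is the forecast. Now I go through the calculation, one item at a time.

I take the geometry as my starting item. At the saddle point the reacting atoms C9, C6, C8 and N7 form a ring of four atoms. I ask how long the new bond is there. The optimised structure has C9-N7 at 1.82 Å at the transition state, against C9-N7 at 1.43 Å at the product end of the path. On that distance, the blind forecast of 1.95 Å for C9-N7 at the transition state is 0.13 Å longer than the calculated value and counts as a hit.

Next the old bond. It starts as C9-C6 at 1.50 Å at the reactant end of the path. The saddle point shows C9-C6 at 1.97 Å at the transition state. The forecast of 2.10 Å for C9-C6 is 0.13 Å longer than the calculated value and counts as a hit.

Distances are one measure. I want bond orders as well. A word on what they mean here: the bond orders are of Wiberg's kind, in the IAO basis and the charges are IAO charges, at B3LYP-D3(BJ)/def2-SVP. The new bond comes out with a bond order of 0.51 for C9-N7 at the transition state, and the old one keeps a bond order of 0.24 for C9-C6. How far along is each? C9-N7 stands at 46% of its change in bond order. C9-C6 stands at 76% of its change in bond order. As for the sequence, at the transition state, C9-C6 is further along than C9-N7. I also note a synchronicity of 0.76 at the transition state. Then the overall measure: on average the two forming and breaking bonds stand at 61% of their change in bond order at the transition state. Where the saddle point lies on the path: the blind forecast that the transition state would be late holds: the transition state is late.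

I glance at the charges, each beside its starting value. The migrating carbon is C9 with a charge of 0.01 e at the reactant end of the path and becomes C9 with a charge of 0.09 e at the transition state. Its old partner is C6 with a charge of -0.08 e at the reactant end of the path and then C6 with a charge of 0.08 e at the transition state.

Only the energies remain. The convention comes before them: barriers are counted from the minimum at the reactant end of the path; unless something else is named they are given in electronic energy, in the gas phase, at ωB97M-V/def2-TZVP//B3LYP-D3(BJ)/def2-SVP. Between the two minima I find a reaction energy in electronic energy between the minima at the two ends of the path at ωB97M-V/def2-TZVP//B3LYP-D3(BJ)/def2-SVP in the gas phase that comes to 47.2 kcal/mol. For the climb to the saddle point the calculation gives a barrier of 92.6 kcal/mol in electronic energy above the minimum at the reactant end of the path at ωB97M-V/def2-TZVP//B3LYP-D3(BJ)/def2-SVP in the gas phase. For the height, the blind forecast of 52.0 kcal/mol for the barrier in electronic energy above the minimum at the reactant end of the path at ωB97M-V/def2-TZVP//B3LYP-D3(BJ)/def2-SVP in the gas phase lies 40.6 kcal/mol under the calculated value.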